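The step starts from two molecules, and the groups on their reacting atoms can be read off the labelled reaction `COC[NH2+:9][BH3-:6].c1coc(C[CH:5]=[O:2])c1>>COC[NH:9][BH2:6].c1coc(C[CH2:5][OH:2])c1`. On the left stands a nitrogen, N9, with a formal positive charge. It carries H9, a second hydrogen, a methoxymethyl group and the boron B6. B6 has a formal negative charge and carries H6 and two further hydrogens. The second molecule is an aldehyde: its carbon C5 is double-bonded to O2, holds one hydrogen, and is joined through a methylene group to a furan, a five-membered ring with one oxygen atom. The methylene group sits on the ring carbon beside that ring oxygen. As drawn, from left to right, this step is a transfer of two hydrogens from an amine borane to a carbonyl group. As drawn, two bonds form, H9-O2 and H6-C5, and two bonds break, H9-N9 and B6-H6. H9 thus passes from N9 to O2, and H6 passes from B6 to C5. The atoms that give up or take on a hydrogen are N9, B6, O2 and C5. C5-O2 drops to a single bond. The furan ring and the methoxymethyl group hold no bond that changes as drawn. On the right stand the alcohol `[OH:2][CH2:5]Cc1ccco1`, in which C5 bears the former H6 and O2 bears the former H9, and `[BH2:6][NH:9]COC`, in which N9 holds one hydrogen and B6 two. The drawing leaves open where the transition state lies on the path and how high the barrier stands.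

For the path that links these two sides, energies are given in electronic energy at B3LYP-D3(BJ)/def2-SVP in the gas phase and a barrier is counted from the complex of the two partners, unless something else is named. Bond orders are Wiberg bond orders in the IAO basis and charges are IAO charges. H9 and H6 are the atoms to look at, and at 24% of the stretch of the path in which the bonds change, the electronic energy at B3LYP-D3(BJ)/def2-SVP in the gas phase is 6.5 kcal/mol above the complex of the two partners, with H9-O2 at 1.60 Å (bond order 0.13), H6-C5 at 1.69 Å (0.18), H9-N9 at 1.05 Å (0.76), B6-H6 at 1.25 Å (0.77). The path has a single stage. Where does the transition state lie? 42% of the stretch of the path in which the bonds change lies before the transition state. Judged by how far the bond changes have come at the transition state, 38% on average (under 40% early, over 60% late), the transition state is early; the per cent of the stretch says where it lies on the way, which is another measure. How high is the barrier? The step has a barrier that comes to 8.9 kcal/mol in electronic energy above the complex of the two partners at B3LYP-D3(BJ)/def2-SVP in the gas phase. Beside it stands a barrier that comes to 12.7 kcal/mol in electronic energy above the complex of the two partners at ωB97M-V/def2-TZVP//B3LYP-D3(BJ)/def2-SVP in the gas phase. Then H9-N9 and B6-H6 are the bonds to look at, and at 97% of the stretch of the path in which the bonds change, the electronic energy at B3LYP-D3(BJ)/def2-SVP in the gas phase is 10.6 kcal/mol below the complex of the two partners, with H9-O2 at 0.98 Å (bond order 0.79), H6-C5 at 1.11 Å (0.89), H9-N9 at 1.87 Å (0.08), B6-H6 at 1.96 Å (0.06). The point at 97% of that stretch is not the path's end: its energy stands 13.3 kcal/mol above the minimum at the product end of the path. The step has a reaction energy of -23.9 kcal/mol in electronic energy between the minima at the two ends of the path at B3LYP-D3(BJ)/def2-SVP in the gas phase.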